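Student: How high is the barrier when a hydroxy amide hands two hydrogens to an alkene, and what does the transition state look like?

Tutor: Let me begin where a forecaster began who saw only the drawn structures. The forecaster thought at once of a thermal transfer hydrogenation without any intermediate. It pictured the two hydrogens crossing in one cyclic motion, and it expected the hydroxyl hydrogen to travel like a proton and the hydrogen on carbon to travel like a hydride. The forecaster reasoned that two strong bonds to hydrogen would have to be stretched in the same cyclic arrangement. It argued that neither molecule carries a metal or a strongly polarising group that could help. The barrier should therefore be high, in the forecaster's view, even though it thought that the amide group would take something off it. For the geometry it expected the breaking bond from carbon to hydrogen to be clearly stretched, and it expected the new bond at the end carbon of the alkene to be still long. The forecaster judged that a release of energy paired with such a barrier should leave the saddle point central.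

Now to the molecules themselves, which we need to name before anything else. In what follows, partner A is `C[CH:5]([OH:6])C(N)=O`, which bears C5, O6, H6 and H5, and partner B is `[CH2:1]=[C:3](C)C`, which bears C1 and C3. The whole change, with labels, is `C[C:3](C)=[CH2:1].C[CH:5](C(N)=O)[OH:6]>>C[C:5](C(N)=O)=[O:6].C[CH:3](C)[CH3:1]`. Read it slowly. C3-H5 forms and C1-H6 forms. H5-C5 breaks and H6-O6 breaks. C5-O6 rises to a double bond, and C3-C1 drops to a single bond. The products are `CC(=O)C(N)=O` and `CC(C)C`. At the saddle point the reacting atoms close a ring of six atoms, and the path runs in one stage.

Let us walk round that ring, starting with the hydroxyl hydrogen H6 on its way to the alkene. The optimised structure has a C1-H6 distance of 1.31 Å at the transition state. On this distance, the forecast of 1.40 Å for C1-H6 came out 0.09 Å too long, which counts as a hit. The bond that H6 is leaving starts from an H6-O6 distance of 0.97 Å at the reactant end of the path and stands in the saddle-point structure with an H6-O6 distance of 1.29 Å at the transition state.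

The other hydrogen, H5, sits on C5 and is bound for C3. Its old bond begins with an H5-C5 distance of 1.10 Å at the reactant end of the path, and the saddle point shows an H5-C5 distance of 1.24 Å at the transition state. The forecast of 1.35 Å for H5-C5 came out 0.11 Å too long, which counts as a hit. Across the ring, the calculation finds a C3-H5 distance of 1.48 Å.

Lengths are one way of asking how far each bond has come; bond orders are another. A word on terms: by bond order is meant the Wiberg bond order in the IAO basis, by charge the IAO charge, at B3LYP-D3(BJ)/def2-SVP. For the hydrogen that moves from oxygen, H6-O6 stands at 53% of its change in bond order at the transition state and C1-H6 stands at 51% of its change in bond order. For the hydrogen that moves from carbon, H5-C5 stands at 37% of its change in bond order and C3-H5 stands at 35% of its change in bond order. Over the whole ring, the four forming and breaking bonds have made 44% of their change in bond order on average. Where does that put the saddle point along the path? Here the blind forecast that the transition state would be central holds: the saddle point is central.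

What remains is your first question, the height of the climb. The convention comes before the number: the level is ωB97M-V/def2-TZVP//B3LYP-D3(BJ)/def2-SVP in the gas phase and the energies are given in electronic energy, unless something else is named; a barrier is counted from the complex of the two partners. You may also want to know what each molecule pays to reach its shape in the ring. At the level of the geometry, the electronic distortion energy of partner A at B3LYP-D3(BJ)/def2-SVP in the gas phase, 49.4 kcal/mol, is larger than that of partner B, 15.7 kcal/mol. Between the two bent molecules there is an electronic interaction energy of -43.6 kcal/mol between the two distorted partners at the transition state at B3LYP-D3(BJ)/def2-SVP in the gas phase. The step as a whole comes with a reaction energy of -9.1 kcal/mol in electronic energy between the minima at the two ends of the path at ωB97M-V/def2-TZVP//B3LYP-D3(BJ)/def2-SVP in the gas phase. For the climb itself the computed result is a barrier in electronic energy above the complex of the two partners at ωB97M-V/def2-TZVP//B3LYP-D3(BJ)/def2-SVP in the gas phase that comes to 40.0 kcal/mol. Against that value, the blind forecast of 44.0 kcal/mol for the barrier in electronic energy above the complex of the two partners at ωB97M-V/def2-TZVP//B3LYP-D3(BJ)/def2-SVP in the gas phase came out 4.0 kcal/mol too high.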